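`C[Se:4]c1ccncc1.C[C:6](=[O:2])[O:5][OH:7]`

The drawing of the step places a methyl group and a pyridine ring on Se4, and an acetyl group on O5 of the partner molecule, next to the O7-H7 end: `C[Se:4]c1ccncc1.C[C:6](=[O:2])[O:5][OH:7]>>C[Se@@:4](c1ccncc1)=[O:7].C[C:6]([OH:2])=[O:5]`. The step drawn here, read from left to right, is an oxidation of a selenide to the selenoxide by a peracid.

On the reactant side stand two molecules. The selenide `C[Se:4]c1ccncc1` has its selenium atom joined to a six-membered ring with one nitrogen, at the ring carbon opposite that nitrogen. The peracid `C[C:6](=[O:2])[O:5][OH:7]` has C6 doubly bonded to O2 and singly bonded to O5, and the chain runs on from O5 to O7, which carries H7. On the product side stand the selenoxide `C[Se@:4](=[O:7])c1ccncc1`, drawn with a defined configuration at Se4, and the acid `CC(=O)O`.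

Two bonds are new on the product side: Se4-O7 forms, drawn as a double bond to selenium, and H7-O2 forms. Two bonds are gone: O7-O5 breaks, and O7-H7 breaks. The two oxygens on C6 exchange their drawn roles. C6-O2 drops to a single bond, which makes O2 the hydroxyl oxygen of the acid. O5-C6 rises to a double bond, which makes O5 its carbonyl oxygen.

The class is one in which two molecules become two others; for both reaction energies the reactant side's energy is taken off the product side's: a difference between the separate, relaxed molecules of the two sides; a single level serves throughout, B3LYP-D3(BJ)/def2-SVP in the gas phase, for geometries and harmonic frequencies too. In electronic energy the reaction energy is -22.4 kcal/mol, with zero-point energy -23.0 kcal/mol: this step's correction comes to -0.6 kcal/mol. Zero-point energy is what vibrations hold even at absolute zero: the correction is the product side's zero-point energy less the reactant side's. Leaving the class aside and counting all 2,071 computed steps in which two molecules become two others, none larger than 23 non-hydrogen atoms, the correction has a median of +1.2 kcal/mol, and four in five lie between -0.2 kcal/mol and +1.8 kcal/mol; for a similar step of a class not counted here: add 1.2 kcal/mol to its electronic reaction energy; margin 1.4 kcal/mol. A step run backwards has the opposite correction, though, so that estimate holds only for steps like those counted. Counting this class alone, 36 steps give a median correction of -0.3 kcal/mol, four in five between -0.5 kcal/mol and -0.1 kcal/mol; this step's own correction lies under that range. For a further step of the class: take 0.3 kcal/mol off its electronic reaction energy to obtain the one with zero-point energy; margin 0.2 kcal/mol, that range's farthest reach from its median; both margins are on the correction between the two kinds of energy, neither on the level's own error. For this step the count of molecules alone leads to -21.2 kcal/mol, the calculation to -23.0 kcal/mol: a gap of 1.8 kcal/mol, outside the count's margin of 1.4 kcal/mol. By the class's median, -22.4 kcal/mol less 0.3 kcal/mol, the estimate for this step is -22.7 kcal/mol: a gap of 0.3 kcal/mol to the computed -23.0 kcal/mol, outside the class's margin of 0.2 kcal/mol; of the two the class's rule lands nearer.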